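What has to be known before any estimate? What joins what, and the drawing gives it: `C[N+:4](=[CH2:8])[CH2-:5].CCC/[CH:3]=[CH:9]\C>>CCC[C@H:3]1[CH2:5][N:4](C)[CH2:8][C@H:9]1C`. The forecaster reasoned that one reactant would be very reactive and the other unactivated. The step drawn here, read from left to right, is a 1,3-dipolar cycloaddition of an azomethine ylide to an alkene. Partner A is `[CH2:8]=[N+:4]([CH2-:5])C`, which bears N4, C5 and C8, and partner B is `C/[CH:9]=[CH:3]\CCC`, which bears C3 and C9.

The drawing settles the bookkeeping. Two bonds form, C8-C9 and C5-C3, and C9-C3 and C8-N4 each drop to a single bond. The atoms C3, C5, N4, C8 and C9 make up the five-membered ring of the product, which carries a propyl group on C3, a methyl group on C9 and a methyl group on N4. Everything beyond this bookkeeping has to be asked for.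

What height should such a pair have to climb? The forecaster reasoned that the orbital match would be moderate and that the high energy of partner A should keep the step accessible. The forecaster expected a cost in free energy for locking the two partners together. And the lengths at the saddle point? The forecaster reasoned that the two ends of partner A would differ only through the groups on partner B. It expected the propyl group on C3 to hold C5-C3 slightly longer than C8-C9. The forecaster expected somewhat tight forming bonds for an unactivated partner B. Where on the path should the saddle point lie? The forecaster reasoned that a strongly exothermic step should place it on the early side.

Each of these claims can now be tested, beginning with the height. Any height needs its terms: the level is ωB97M-V/def2-TZVP//B3LYP-D3(BJ)/def2-SVP in the gas phase, the energies are given in free energy (low modes after Grimme, 1 atm) and a barrier is counted from the complex of the two partners, unless something else is named. The calculation gives a barrier that comes to 7.3 kcal/mol above the complex of the two partners, in free energy (low modes after Grimme, 1 atm) at ωB97M-V/def2-TZVP//B3LYP-D3(BJ)/def2-SVP in the gas phase. The blind forecast of 21.0 kcal/mol for the barrier in free energy (low modes after Grimme, 1 atm) above the complex of the two partners at ωB97M-V/def2-TZVP//B3LYP-D3(BJ)/def2-SVP in the gas phase came out 13.7 kcal/mol too high.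

One height says nothing yet about the two ends of the path, so those come next. Here the computed profile has a -57.3 kcal/mol reaction energy between the minima at the two ends of the path, in free energy (low modes after Grimme, 1 atm) at ωB97M-V/def2-TZVP//B3LYP-D3(BJ)/def2-SVP in the gas phase.

What is paid at the saddle point, and by whom? Each partner has to be bent into its transition-state shape, and that bending has a price. The electronic distortion energy of partner A at B3LYP-D3(BJ)/def2-SVP in the gas phase, 5.1 kcal/mol, and that of partner B, 5.6 kcal/mol, are about the same. Against that stands an electronic interaction energy of -12.3 kcal/mol between the two distorted partners at the transition state at B3LYP-D3(BJ)/def2-SVP in the gas phase.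

Which pair of orbitals lies closest? The levels have to be seen before the gaps can be trusted. Partner A brings the HOMO of partner A at -4.2 eV at B3LYP-D3(BJ)/def2-SVP and the LUMO of partner A at 0.0 eV at B3LYP-D3(BJ)/def2-SVP. Partner B brings the HOMO of partner B at -6.6 eV at B3LYP-D3(BJ)/def2-SVP and the LUMO of partner B at 0.6 eV at B3LYP-D3(BJ)/def2-SVP. The gap from the HOMO of partner A to the LUMO of partner B at B3LYP-D3(BJ)/def2-SVP, 4.8 eV, is smaller than the gap from the HOMO of partner B to the LUMO of partner A at B3LYP-D3(BJ)/def2-SVP, 6.6 eV.

Now the geometry, one forming bond at a time. The optimised saddle point has C8-C9 measuring 2.48 Å at the transition state. The forecast of 2.17 Å for C8-C9 came out 0.31 Å too short. The second forming bond comes with C5-C3 measuring 2.54 Å. The forecast of 2.20 Å for C5-C3 came out 0.34 Å too short. A length means little without a yardstick, and the finished ring supplies one: it has C8-C9 measuring 1.55 Å at the product end of the path and C5-C3 measuring 1.56 Å.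

Now the electrons. The bond orders are of Wiberg's kind, in the IAO basis and the charges are IAO charges, at B3LYP-D3(BJ)/def2-SVP. Has any charge moved between the partners at the saddle point? Partner A has given up 0.10 e of charge at the transition state, and partner B has taken up 0.10 e of charge at the transition state. Where does it show, atom by atom? At one end of partner A the path starts with a charge of -0.37 e on C8 at the reactant end of the path and arrives at a charge of -0.30 e on C8 at the transition state. At the other end it starts with a charge of -0.38 e on C5 at the reactant end of the path and arrives at a charge of -0.31 e on C5 at the transition state. On partner B the path starts with a charge of -0.13 e on C9 at the reactant end of the path and arrives at a charge of -0.15 e on C9 at the transition state. Its neighbour starts with a charge of -0.14 e on C3 at the reactant end of the path and arrives at a charge of -0.17 e on C3 at the transition state.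

Does the path pause anywhere on its way? The path runs in one stage. How far, then, have the bonds come at the saddle point? The forming pair stands at C8-C9 with a bond order of 0.24 at the transition state and C5-C3 with a bond order of 0.23. Among the bonds already present are C9-C3 with a bond order of 1.66, C8-N4 with a bond order of 1.33 and N4-C5 with a bond order of 1.33. Is one forming bond out in front? At the transition state, C8-C9 and C5-C3 are about equally far along, and the calculation assigns a synchronicity of 0.99 at the transition state. The last question is the position on the path. On average the two forming bonds stand at 22% of their change in bond order at the transition state. The blind forecast that the transition state would be early holds: the transition state is early.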